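`[H]/[C-:7]=[N+:5](O)/[C:3](N)=C/C`

Which bonds have to be made and broken among C3, C7 and N5 in `[H]/[C-:7]=[N+:5](O)/[C:3](N)=C/C>>C/C=[C:3](N)/[CH:7]=[N:5]/O`? The steps classed with this one are steps that start from one molecule, taken from a public data set and computed anew; they share one pattern of bonds with it: a carbon-carbon bond forms and a carbon-nitrogen bond breaks. The sorting looks at the changing bonds and at which of them share an atom, at nothing beyond in the molecule; the members hold up to 10 non-hydrogen atoms.

What does the step change at these atoms? One bond forms, C3-C7, and one bond breaks, C3-N5, in the same step.

What does the reactant look like around N5? It is a single open chain with no ring. N5 carries a formal positive charge and has three neighbours: C7 through a double bond, C3 through a single bond, and the oxygen of a hydroxy group. C7 carries a formal negative charge and one hydrogen.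

What sits at C3? Besides N5, it bears an amino group, and a double bond joins it to a further carbon with one hydrogen and a methyl group.

How are the reacting atoms linked in the reactant? They form a chain, C3, N5, C7, with N5 in the middle, and no bond joins C3 to C7.

What is new in the product? It is an uncharged open chain in which C3 bears C7 in place of N5. N5 now has C7 and the hydroxy group as its two neighbours, and neither N5 nor C7 carries a formal charge.

Measured from the minimum at the reactant end of the path, the two barriers share one level, B3LYP-D3(BJ)/def2-SVP, which also gave geometries and harmonic frequencies; the gas counts as ideal, 1 atm, 298.15 K; in this class one molecule passes through the saddle point. A free energy of activation holds more than the electronic barrier: the changes in zero-point energy and thermal enthalpy, and the entropy change times minus the temperature. In electronic energy the barrier is 41.8 kcal/mol, in free energy 39.6 kcal/mol: this step's correction comes to -2.2 kcal/mol. 135 of this class's steps give a median correction of -1.6 kcal/mol; their middle four fifths span -3.1 kcal/mol to -0.2 kcal/mol; the step told here lies inside that range. With only the electronic barrier of a further step in hand: take off 1.6 kcal/mol, keep 1.5 kcal/mol as margin; at least four of five counted steps lay inside. 41.8 kcal/mol less 1.6 kcal/mol leaves 40.2 kcal/mol; computed: 39.6 kcal/mol; the gap, 0.6 kcal/mol, lies inside the margin.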